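From the carbonyl group of the cyclohexanone ring of molecule A, `[n:7]1(-[c:3]2[c:8]([F:9])cc(c[cH:6]2)F)[c:2]2c(c([n:4]1)C)C(CC(C)(C)[CH2:5]2)=O`, the path runs through a methylene group, then a carbon bearing a pair of methyl groups, then the methylene carbon holding H5, and reaches C2, where the cyclohexanone ring is fused to a pyrazole ring. That pyrazole ring carries a methyl group on the carbon next to N4, and its N7, bonded to both C2 and N4, holds a difluorophenyl ring through N7-C3. Both energies and geometries were computed with the neural network potential OrbMol v2. In molecule B, `c1c(c(c2[c:12]([c:10](-[c:16]3[c:11](F)ccc([cH:14]3)F)[n:17]o2)[cH:13]1)Cl)OCC(=O)O`, the path starts at a carboxylic acid, whose methylene group leads through an ether oxygen to a benzene ring with a chlorine on the neighbouring carbon. That benzene ring is fused at C12 to an isoxazole ring, and N17 of the isoxazole ring is bonded to C10, which holds another difluorophenyl ring through C10-C16. The step, each time, is the passage of two joined aromatic rings through a common plane. In both drawings the axis runs from a fused heteroaromatic ring to a difluorophenyl ring, and each fluorinated ring has a fluorine on one flank and a hydrogen on the other. The heterocycle holds the axis through nitrogen at N7 and through carbon at C10. Next to the axis of molecule A, C2 belongs to a fused ring, N4 is bare, C8 bears a fluorine and C6 bears a hydrogen. Around C10-C16 of molecule B, N17 is bare, C12 belongs to a fused ring, C14 bears a hydrogen and C11 bears a fluorine. The fused sides differ as well: next to C2 stands a saturated carbon with H5, and next to C12 an aromatic carbon with H13. The remaining fluorine sits opposite C3 in molecule A and beside C14 in molecule B.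

The passage of the rings in molecule A engages both flanks of the axis. At the top of the barrier C2 of molecule A faces C6 and N4 faces C8. The angle between the two ring planes of molecule A moves from about 50° through 8° at the top of the barrier to about 65°. At the top of the barrier the dihedral angle C2-N7-C3-C8 of molecule A comes to 169°. On the edge where C2 of molecule A faces C6, the closest contact at the top of the barrier is H5···H6 at 1.85 Å. On the edge where N4 of molecule A faces C8, the closest contact at the top of the barrier is N4···F9 at 2.56 Å. The angle C2-N7-C3 of molecule A goes from 129° in the starting form to 131° at the top of the barrier and to 127° in the final form. In the starting form N7-C3 of molecule A is 1.41 Å, at the top of the barrier 1.42 Å, in the final form 1.42 Å. Energies are gas-phase electronic energy, measured from the starting minimum. The energy profile gives a climb of 9.9 kcal/mol to the saddle point for molecule A, paired with a barrier of 8.2 kcal/mol for the way back of molecule A. A single starting conformer stands behind each barrier. Counted from the start, the final form of molecule A is 1.7 kcal/mol higher. The potential was trained to match ωB97M-V/def2-TZVPD.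

The second axis passes through the same kind of motion. In the flat form of molecule B C12 lines up with C14, and N17 with C11. The angle between the two ring planes of molecule B goes from about 45° in the starting form to 0° at the top of the barrier and to about 45° in the final form. Where C12 of molecule B passes C14, the nearest approach is H13···H14 at 1.90 Å. The turn about C10-C16 requires a climb of 2.6 kcal/mol to the saddle point for molecule B. Each molecule has a single computed transition state here, and others may exist. The end minus the start of molecule B is 0.1 kcal/mol, too little to call one the lower. Molecule A has the higher barrier, 7.3 kcal/mol above that of molecule B. Away from the axis, molecule A holds the ketone and the pair of methyl groups, and molecule B holds the carboxylic acid side chain and the chlorine. The molecules differ in more than the groups beside the axis.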